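Look at what sits around the reacting atoms in `c1(C)ccc(C(c2sc(C)cc2)=CCC[N:6]2C[C@H]3[C@H](C(=O)O)[C@H]3CC2)s1.C(=C)[CH2:3][Br:4]>>C=C[CH2:3][N@+:6]1(CCC=C(c2ccc(C)s2)c2ccc(C)s2)CC[C@H]2[C@@H](C1)[C@@H]2C(=O)O.[Br-:4]`. N6 is a ring nitrogen with three carbon neighbours and no hydrogen: two ring methylene groups and a chain whose terminal alkene carbon bears two methylthienyl groups. C3 is a methylene carbon with Br4 on one side and a vinyl group on the other. The amine part of the substrate is a six-membered ring fused to a three-membered ring, and the three-membered ring carries the carboxylic acid group. Which bonds change? N6-C3 forms and C3-Br4 breaks. In the product N6 bears a formal positive charge and Br4 is bromide. The drawing shows a halide displacement at carbon by a tertiary amine.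

So how high does the barrier lie? And when you quote it, which kind of energy do you mean, and from where do you count? Numbers mean gas-phase electronic energy, counted from the separate molecules, if nothing else is said. The origin of the structures and energies is OrbMol v2, which is a neural network potential. The transition state of this step has a barrier that comes to 19.7 kcal/mol above the separated molecules, in electronic energy. The barrier comes from one starting conformer.

Is that the only number you can quote? Try another kind of energy. Treating low modes after Grimme means giving each vibration an entropy between that of a harmonic oscillator and that of a free rotor, the softer the vibration, the closer to the rotor, while zero-point energy and enthalpy stay harmonic. What does the switch do here? The barrier measured from the isolated molecules goes up by 14.8 kcal/mol as free energy (298 K and 1 atm, Grimme's treatment of low modes) replaces electronic energy. Quoted on its own, that gives a barrier that comes to 34.5 kcal/mol above the separate molecules, in free energy.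

Now the other question: from where do you count? Stay with electronic energy, and the same saddle point comes out as a barrier that comes to 24.1 kcal/mol above the two partners' complex, in electronic energy. The electronic barrier is 4.4 kcal/mol higher from the complex of the two partners than from the separate molecules. And in free energy? The same zero gives a barrier that comes to 27.0 kcal/mol above the two partners' complex, in free energy. The potential mimics ωB97M-V with def2-TZVPD.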